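`C1CCC(/[CH:5]=[CH:8]\[CH2:9][O:2][CH:4]=[CH2:3])C1`

How high is the barrier of this step, and how far does that number differ from one setting to another?

Start with the ring of six reacting atoms at the saddle point, C3, C4, O2, C9, C8 and C5, and read them off the reaction as drawn: `C1CCC(/[CH:5]=[CH:8]\[CH2:9][O:2][CH:4]=[CH2:3])C1>>C1CCC([C@@H:5]([CH2:3][CH:4]=[O:2])[CH:8]=[CH2:9])C1`. At the transition state this ring has the shape of a boat. In the reactant the same atoms form an open chain. C3 is the terminal methylene carbon of a vinyl group and is double-bonded to C4. C4 carries O2, O2 is joined to the methylene carbon C9, C9 is joined to C8, and C8 is double-bonded to C5, which carries the cyclopentyl group. C3 and C5, the two ends of this chain, are unbonded in the reactant.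

This is a Claisen rearrangement of an allyl vinyl ether, and one bond forms and one breaks. C3-C5 forms between the two ends of the chain, and O2-C9 breaks in its middle. C4-O2 rises to a double bond, and so does C9-C8. C3-C4 drops to a single bond, and so does C8-C5. All six changes belong to the same step.

Now follow the atoms one at a time. O2 holds two carbons in the reactant, C4 and C9; in the product it holds C4 alone, as the oxygen of an aldehyde group. C9 begins as a methylene carbon bound to oxygen and ends as the terminal methylene of a new vinyl group. C3 ends as the methylene carbon between C5 and the aldehyde carbon C4. C5 ends with four different groups: a hydrogen, the cyclopentyl group, the vinyl group and the arm that carries the aldehyde. The cyclopentyl ring of five carbons stays as drawn, and none of its bonds changes.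

No structure was relaxed in a solvent: each number there rests on single points at the gas-phase geometries and is set against the gas phase; energies are electronic, at B3LYP-D3(BJ)/def2-SVP, the barrier counted from the minimum at the reactant end of the path; 0.5 kcal/mol or less counts as about the same. For this rearrangement the calculation finds a barrier of 32.5 kcal/mol in the gas phase. Acetonitrile lowers the barrier by 1.5 kcal/mol in the conductor-like model and lowers it by 1.1 kcal/mol in SMD. Toluene lowers the barrier by 0.8 kcal/mol in the conductor-like model and lowers it by 0.7 kcal/mol in SMD. Acetonitrile leaves the barrier 0.7 kcal/mol below where toluene leaves it, both in the conductor-like model. By charge is meant the IAO charge. The labelled atoms are C3, C4, O2, C9, C8 and C5 as drawn; at them C3-C5 forms, O2-C9 breaks, C4-O2 and C9-C8 rise to double bonds, and C3-C4 and C8-C5 drop to single bonds. The labelled atoms bear 0.17 e more charge, whatever its sign, at the transition state than at the reactant end of the path. Of every 100 steps computed alike whose labelled atoms bear over 0.10 e more charge, signs aside, at the transition state, acetonitrile in the conductor-like model lowers the barrier in 64, leaves it about the same in 21 and raises it in 15: this step is one of the 64 with the lower barrier; in SMD acetonitrile lowers this step's barrier.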